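At the reactant end of the path, before any bond has started to change, the step is drawn as `CC[N+:8](=[CH2:2])[O-:1].CCN(C)[C:7]#[N:9]>>CCN(C)[C:7]1=[N:9][CH2:2][N:8](CC)[O:1]1`. As drawn, from left to right, this step is a 1,3-dipolar cycloaddition of a nitrone to a nitrile. The nitrone is `CC[N+:8](=[CH2:2])[O-:1]`, the nitrile is `CCN(C)[C:7]#[N:9]`, and the single product is `CCN(C)[C:7]1=[N:9][CH2:2][N:8](CC)[O:1]1`.

In the nitrone, three heavy atoms take part: O1, N8 and C2. O1 carries the formal negative charge and is bonded to N8 by a single bond. N8 carries the formal positive charge, holds an ethyl group and is joined to C2 by a double bond. C2 is a methylene end, with two hydrogens and no other substituent. The nitrile ends in a cyano group, in which C7 is joined to N9 by a triple bond. N9 has no other neighbour. C7 is bonded to an amino nitrogen, and that nitrogen bears an ethyl group and a methyl group. The amino nitrogen thus stands next to a reacting atom, and the ethyl group on N8 stands on one; the bonds to both groups are drawn alike on the two sides of the reaction.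

Two bonds form, each joining one molecule to the other. C2-N9 forms between the methylene end of the nitrone and the nitrogen of the cyano group. O1-C7 forms between the oxygen of the nitrone and the carbon of the cyano group. No bond is drawn as breaking. C2-N8 drops to a single bond, and N9-C7 drops to a double bond. N8-O1 is drawn as a single bond on both sides. The formal charges on N8 and O1 are gone in the product, which is drawn as a neutral five-membered ring running through O1, N8, C2, N9 and C7. In that ring C2 is a methylene group between N8 and N9, N8 still holds its ethyl group, and C7 holds O1, N9 and the amino nitrogen with its ethyl and methyl groups. Between the two ends of the path stands the saddle point, where the reacting atoms form a ring of five atoms.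

Energies are electronic, at B3LYP-D3(BJ)/def2-SVP in the gas phase, counted from the complex of the two partners; how far a bond has come means the share made of its change in Wiberg bond order between the path's two ends. 16.0 kcal/mol is the barrier, -25.2 kcal/mol the reaction energy. At the saddle point C2-N9 measures 2.06 Å (bond order 0.37) and O1-C7 measures 1.98 Å (bond order 0.36). At the saddle point the two forming bonds have come 36% of their way on the mean; its class, 57 steps computed alike, has a median of 40%, with eight of ten from 36% to 42%: this step lies at the lower edge of that span, within a point of its end. These steps split at their median reaction energy, -16.6 kcal/mol: the more downhill half has its saddle points at a median of 39%, the other half at 41%: in this class the bonds have come less far at the saddle points of the more downhill steps; this step is of the more downhill half. Its class beside two others computed alike, in the order of their median reaction energies; each gives that median and the median of how far the bonds have come at the saddle points: 88 steps of the kind an allylboration of an aldehyde: -35.9 kcal/mol, 38%; this step's own class, 57 steps: -16.6 kcal/mol, 40%; 54 steps of the kind a loss of dinitrogen from a diazirine to a carbene: +2.2 kcal/mol, 37%. Eight of ten or more of the steps of this step's class keep within 4 points of its median; allow for as much on a next step of the class; less far the more downhill that next step is. At the more reliable ωB97M-V/def2-TZVP the median reaction energy for the loss of dinitrogen from a diazirine to a carbene would be about -3 kcal/mol in place of +2.2 kcal/mol, so over half of the steps counted for it are downhill, not uphill.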